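In `C[C@@H:8](C(F)(F)F)/[CH:4]=[CH:6]\[CH:2]=[CH2:7]>>C/[C:8](C(F)(F)F)=[CH:4]/[CH:6]=[CH:2]\[CH3:7]`, the carbon C8 carries a methyl group, a trifluoromethyl group, the hydrogen H8 and the alkenyl carbon C4, four different substituents that make it a stereocentre. The step drawn here, read from left to right, is a [1,5]-sigmatropic hydrogen shift. The reactant is an open-chain conjugated diene: C4 and C6 share one double bond, C2 and C7 share the other, and C6-C2 is the single bond between them. C8 and C2 stand cis on the C4-C6 double bond. C4, C6 and C2 each bear one hydrogen and no other substituent, and C7 is a methylene end with two hydrogens. The methyl and trifluoromethyl groups on C8 are the only substituents on the five-carbon chain from C8 to C7. H8 therefore leaves a carbon that holds both groups and arrives at an unsubstituted carbon. In the bond changes, H8-C8 breaks and H8-C7 forms. C8-C4 rises to a double bond and C4-C6 drops to a single bond; C6-C2 rises to a double bond and C2-C7 drops to a single bond. The bonds from C8 to the methyl and trifluoromethyl groups stay as drawn. The product `[CH3:7]/[CH:2]=[CH:6]\[CH:4]=[C:8](\C)C(F)(F)F` is a conjugated diene with new double bonds at C8-C4 and C6-C2. C8 now bears the methyl and trifluoromethyl groups and no hydrogen, and it is no longer a stereocentre. C7, now holding the former H8, has become a methyl group, and it stands cis to C4 on the C6-C2 double bond. Gas phase, electronic energies, barriers from the reactant at its lowest located minimum; the geometries come from B3LYP-D3(BJ)/def2-SVP. Between B3LYP/def2-SVP and B3LYP-D3(BJ)/def2-SVP this step's barrier moves by -1.9 kcal/mol: from 39.1 kcal/mol to 37.2 kcal/mol. Eight of ten of the 502 steps of its class computed alike show a move between -2.9 kcal/mol and +0.6 kcal/mol, with a median of -1.2 kcal/mol: this step lies inside that span. In eight of ten or more of these steps the class's median, added to the barrier at B3LYP/def2-SVP, gave the barrier at B3LYP-D3(BJ)/def2-SVP to within 1.8 kcal/mol: on a next step of the class computed alike allow for that much. Tried on this step: 37.9 kcal/mol expected, 37.2 kcal/mol found at B3LYP-D3(BJ)/def2-SVP: off by 0.7 kcal/mol, inside the allowance.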